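The structure is `O=C1CSC2(C[CH2:2][N:3]([C:6]([CH2:4][Cl:1])=[O:5])[CH2:7]C2)N1Cc1ccc(-c2ccc(-c3ccccc3)cc2)o1`. From the far phenyl ring the drawing runs through a phenylene ring to a furan ring, whose methylene link reaches the lactam nitrogen of a thiazolidinone ring; the spiro carbon of that ring also belongs to a piperidine ring, and the piperidine nitrogen, N3, carries a chloroacetyl group through C6. The moving part is therefore C6-N3. The motion is a turn about the carbon-nitrogen bond of a tertiary amide. On C6 sit O5 and C4, which bears Cl1; on N3 sit C2 and C7, both ring methylenes of the piperidine. The source of the coordinates and energies is a neural network potential named OrbMol v2.

The forecaster saw C2 and C7 as almost equivalent, the spiro centre lying equally far from each, and took the rotamers to be almost equal in energy, separated only by the remote asymmetry of sulfur on one face of the spiro ring and lactam nitrogen on the other; that premise was mistaken, since the difference between the faces leaves C2 and C7 equivalent by mirror symmetry and cannot itself separate the rotamers in energy. The barrier, the forecaster reasoned, came mainly from losing the donation of the N3 lone pair into the carbonyl as the axis twisted, with N3 turning pyramidal at the saddle point and its lone pair lying in the carbonyl plane. The chloromethyl group withdrew electrons and slightly strengthened that donation, yet it also crowded the ring methylene in the planar minimum, a strain that twisting relieved, and these effects were judged to cancel roughly, leaving a value a little below that of simple dialkyl acetamides. The isolated molecule had no surroundings to stabilise its polar planar form, which kept the barrier moderate, and the chlorine could rotate to ease dipole repulsion with O5 in the transition structure. The C6-N3 bond was expected to stretch at the transition state almost to a single bond between an amine nitrogen and an acyl carbon.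

The measure is gas-phase electronic energy, from the first minimum. The path crosses a saddle point 18.0 kcal/mol above the start. The barrier rests on a single starting conformer. The forecast of 15.5 kcal/mol for the barrier came out 2.5 kcal/mol too low. The end lies at 0.8 kcal/mol against the start, which counts as level. The drawing makes C2 and C7 equivalent: the two ends differ only in how the rest is folded. C2 and C7 trade places: C2 is on the side of O5 in the first minimum, C7 in the second minimum. The dihedral angle O5-C6-N3-C7 is about 180° in the first minimum, 62° in the transition state and about 5° in the second minimum. The torsion angle O5-C6-N3-C2 moves from about 5° in the first minimum to -64° at the transition state and to about -175° in the second minimum. In the first minimum C6-N3 is 1.35 Å, at the saddle point 1.43 Å, in the second minimum 1.35 Å. The guess of 1.44 Å for the axis at the saddle point turned out 0.01 Å too long. The sum of the three bond angles at N3 reads about 335° at the transition state, against 360° in the first minimum and 360° in the second minimum. At the transition state C2 and C7 straddle the carbonyl plane and lean toward O5. Just one of the two ways over the top was calculated. The group joined through C6-C4 turns as well: the dihedral angle O5-C6-C4-Cl1 moves from about 100° in the first minimum to 119° at the transition state and to about -120° in the second minimum. At the transition state C6-C4 stands at 1.51 Å; it is 1.52 Å in the first minimum and 1.52 Å in the second minimum. The potential approximates ωB97M-V in def2-TZVPD.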